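At the reactant end of the path, before any bond has started to change, there is one neutral organoboron molecule, `COc1ccc(/[CH:4]=[CH:1]/[CH2:7][B:6](Cl)Cl)cc1`. A methoxy group stands on a benzene ring, and the ring carbon para to it carries a chain of three carbon atoms. C4 is the chain carbon bonded to the ring; it bears one hydrogen and is joined to C1 by a double bond. C1 also bears one hydrogen and is joined to C7 by a single bond. C7 is a methylene group, and it carries the boron atom B6, which holds two chlorine atoms. As drawn, the ring on C4 and the methylene group on C1 stand on opposite sides of the double bond. The reaction, with the reacting atoms labelled, is `COc1ccc(/[CH:4]=[CH:1]/[CH2:7][B:6](Cl)Cl)cc1>>COc1ccc([C@@H:4]([CH:1]=[CH2:7])[B:6](Cl)Cl)cc1`. The step drawn here, read from left to right, is a 1,3-borotropic shift of an allylboron compound.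

Each side of the arrow holds one molecule, so the two structures are isomers and nothing enters or leaves. Boron keeps both chlorine atoms and has three bonds on each side, and the methoxy-bearing ring is unchanged. Two bonds are drawn as changing at boron: B6-C4 forms and B6-C7 breaks. The three chain carbons stay linked through C1, and the position of their double bond changes: C7-C1 rises to a double bond, and C1-C4 drops to a single bond.

The reacting atoms differ in what they bear. In the reactant, C7 carries two hydrogens besides B6, while C4, the carbon that receives boron, carries the methoxy-bearing ring and one hydrogen. C1, the central carbon of the chain, carries one hydrogen on both sides of the arrow. In the product, C7 is the terminal methylene group of a vinyl group and has no bond to boron. C1 is the inner carbon of that vinyl group. C4 now bears four different groups: hydrogen, the ring, the dichloroboryl group and the vinyl group. It is a stereocentre, drawn with one configuration, and the reactant has no such centre.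

How far a bond has come means the share that it has made of its change in Wiberg bond order between the path's two ends; energies are electronic, at B3LYP-D3(BJ)/def2-SVP, in the gas phase, counted from the minimum at the reactant end of the path. The step has a barrier of 26.2 kcal/mol and a reaction energy of +6.1 kcal/mol. The saddle point has B6-C4 at 1.74 Å (bond order 0.65) and B6-C7 at 1.92 Å (bond order 0.51). At the saddle point the two forming and breaking bonds have come 58% of their way on the mean; its class, 155 steps computed alike, has a median of 54%, with eight of ten from 50% to 59%: this step lies at the upper edge of that span, within a point of its end. Halved at the median of their reaction energies, +4.5 kcal/mol, these steps show a median of 53% at the saddle points of the less uphill half and of 54% in the other half: within a point of each other: in this class the two halves do not part; this step is of the more uphill half. Three classes computed alike, in the order of their median reaction energies, each with that median and with the median of how far the bonds have come at its saddle points: 695 steps of the kind a 1,3-dipolar cycloaddition of a sulfine (a thiocarbonyl oxide) to an alkyne: -56.6 kcal/mol, 30%; 44 steps of the kind an uncatalysed four-centre hydrosilylation of carbon dioxide: -12.1 kcal/mol, 49%; this step's own class, 155 steps: +4.5 kcal/mol, 54%. A next step of this step's class has 5 points to allow for around the class's median: eight of ten or more of its steps keep within that. At the more reliable ωB97M-V/def2-TZVP the median reaction energy for the 1,3-dipolar cycloaddition of a sulfine to an alkyne would be about -49 kcal/mol in place of -56.6 kcal/mol.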